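Question: how high is the barrier of the step `C[C:3]([C-:8](C#N)[N+:5](c1ccccc1F)=[CH2:9])=[O:4]>>C[C:3]1=[C:8](C#N)[N:5](c2ccccc2F)[CH2:9][O:4]1`, and how does the quoted number depend on the kind of energy and the level of theory?

C8 carries the formal negative charge and bears the cyano group, and it is bonded to C3 of the acetyl group and to N5. O4 is the carbonyl oxygen on C3. N5 carries the formal positive charge and a phenyl ring with an ortho fluorine, and it is double-bonded to the methylene end C9. The new bond is C9-O4. In the product, C3-O4 drops to a single bond, C8-C3 rises to a double bond and N5-C9 drops to a single bond.

The step drawn here, read from left to right, is a ring closure of an acyl azomethine ylide to a 4-oxazoline.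

Which number belongs to the bare electronic energy, and where do the other kinds of energy and the other levels place the same saddle point?

Throughout this answer, the level is ωB97M-V/def2-TZVP//B3LYP-D3(BJ)/def2-SVP in the gas phase, the energies are given in electronic energy and a barrier is counted from the reactant at its lowest located minimum, unless something else is named. In the calculation the step has a 4.8 kcal/mol barrier above the reactant at its lowest located minimum, in electronic energy at ωB97M-V/def2-TZVP//B3LYP-D3(BJ)/def2-SVP in the gas phase.

Zero-point vibration comes first, and the step shows a 5.1 kcal/mol barrier above the reactant at its lowest located minimum, in electronic energy with zero-point energy at ωB97M-V/def2-TZVP//B3LYP-D3(BJ)/def2-SVP in the gas phase. The barrier, counted from the reactant at its lowest located minimum, moves by 0.3 kcal/mol when electronic energy with zero-point energy takes the place of electronic energy at B3LYP-D3(BJ)/def2-SVP in the gas phase: the two values count as about the same. Enthalpy is next, with a 4.5 kcal/mol barrier above the reactant at its lowest located minimum, in enthalpy at ωB97M-V/def2-TZVP//B3LYP-D3(BJ)/def2-SVP in the gas phase. Free energy comes after it, with a 6.2 kcal/mol barrier above the reactant at its lowest located minimum, in free energy (harmonic, 1 atm) at ωB97M-V/def2-TZVP//B3LYP-D3(BJ)/def2-SVP in the gas phase. The barrier, counted from the reactant at its lowest located minimum, rises by 1.4 kcal/mol when free energy (harmonic, 1 atm) takes the place of electronic energy at B3LYP-D3(BJ)/def2-SVP in the gas phase.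

The treatment of low modes after Grimme gives each vibration an entropy between that of a harmonic oscillator and that of a free rotor, closer to the rotor the softer the vibration, while zero-point energy and enthalpy stay harmonic. With that treatment the saddle point has a 5.7 kcal/mol barrier above the reactant at its lowest located minimum, in free energy (low modes after Grimme, 1 atm) at ωB97M-V/def2-TZVP//B3LYP-D3(BJ)/def2-SVP in the gas phase. The standard state comes last: the harmonic treatment shows a 6.2 kcal/mol barrier above the reactant at its lowest located minimum, in free energy (harmonic, 1 M) at ωB97M-V/def2-TZVP//B3LYP-D3(BJ)/def2-SVP in the gas phase, and the low-mode treatment shows a 5.7 kcal/mol barrier above the reactant at its lowest located minimum, in free energy (low modes after Grimme, 1 M) at ωB97M-V/def2-TZVP//B3LYP-D3(BJ)/def2-SVP in the gas phase.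

What do other levels give for the same structures? On the geometries optimised at B3LYP-D3(BJ)/def2-SVP, the saddle point's and those of the minima on both sides, the barrier in electronic energy above the reactant at its lowest located minimum in the gas phase comes to 6.1 kcal/mol at B3LYP-D3(BJ)/def2-SVP, 6.6 kcal/mol at M06-2X/6-311+G(d,p), 6.1 kcal/mol at M06-2X/6-31G(d), 5.6 kcal/mol at ωB97X-D/6-311+G(d,p) and 4.8 kcal/mol at ωB97M-V/def2-TZVP. Singly, with B3LYP-D3(BJ)/def2-SVP as the reference, M06-2X/6-311+G(d,p)//B3LYP-D3(BJ)/def2-SVP moves the barrier, counted from the reactant at its lowest located minimum, by no more than 0.5 kcal/mol, in electronic energy in the gas phase: the two values count as about the same. In the same way, from B3LYP-D3(BJ)/def2-SVP to M06-2X/6-31G(d)//B3LYP-D3(BJ)/def2-SVP the barrier, counted from the reactant at its lowest located minimum, moves by 0.0 kcal/mol: the two values count as about the same; both barriers are in electronic energy in the gas phase. Likewise, with B3LYP-D3(BJ)/def2-SVP as the reference, ωB97X-D/6-311+G(d,p)//B3LYP-D3(BJ)/def2-SVP moves the barrier, counted from the reactant at its lowest located minimum, by no more than 0.5 kcal/mol, in electronic energy in the gas phase: the two values count as about the same.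

The step has a reaction energy that comes to -9.8 kcal/mol between the minima at the two ends of the path, in electronic energy at B3LYP-D3(BJ)/def2-SVP in the gas phase. It also has a reaction energy that comes to -14.7 kcal/mol between the minima at the two ends of the path, in electronic energy at ωB97M-V/def2-TZVP//B3LYP-D3(BJ)/def2-SVP in the gas phase.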